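`C[C:3](/C=[C:1](/C)[O:6]N)=[C:2](C)C`

Let us start with what sits where on the board. C1 carries a methyl group and the oxygen O6, and O6 carries an amino group. C2 carries two methyl groups. C3 carries one methyl group and is joined to C2 by a double bond. One unlabelled carbon with a single hydrogen links C3 to C1, and that carbon has a double bond to C1. We write the step out in full: `C[C:3](/C=[C:1](/C)[O:6]N)=[C:2](C)C>>C[C:3]1([C:2](C)(C)[O:6]N)C=[C:1]1C`.

Now we read across the arrow. Both sides hold the same atoms, so this is a rearrangement of one molecule. C1-C3 forms and closes a ring of three atoms: C1, C3 and the unlabelled carbon. C2-O6 forms, C1-O6 breaks, and C3-C2 drops to a single bond. On the right, C1 keeps its methyl group and its double bond to the unlabelled carbon. C3 keeps its methyl group and stays bonded to C2. C2 keeps its two methyl groups and now bears O6, and the amino group stays on O6.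

What might one say from these drawings alone? C1 and C3 share no bond in the reactant. The forecaster reasoned that O6 could not simply slide from C1 to C2 over an existing framework. It reasoned that C1-C3 would have to draw the two ends together so that O6 could reach C2. The forecaster expected the ring closure to run ahead of the oxygen transfer. C1-O6 should loosen and C2-O6 should tighten only once the ring had largely taken shape. The path should then run in two stages: ring formation, then oxygen migration. The forecaster judged that closing a cyclopropene while breaking a bond to a vinylic carbon would demand a great deal of distortion. The transition state should therefore lie late and close to the product, and the barrier should pay for that distortion.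

Now we turn to the calculation and walk the path from the reactant end, with two conventions settled at the outset. Barriers are counted from the minimum at the reactant end of the path; unless something else is named they are given in electronic energy, in the gas phase, at B3LYP-D3(BJ)/def2-SVP. By bond order is meant the Wiberg bond order in the IAO basis, by charge the IAO charge.

At the transition state C1, C3, C2 and O6 form a ring of four atoms, and that ring is what we watch. We stop on the path and look at C1-C3, C2-O6 and C1-O6 side by side. 50% into the stretch of the path in which the bonds change, the electronic energy at B3LYP-D3(BJ)/def2-SVP in the gas phase stands at 86.6 kcal/mol above the minimum at the reactant end of the path; C1-C3 is 2.07 Å long (bond order 0.33), C2-O6 is 2.03 Å long (0.30), C1-O6 is 2.14 Å long (0.38).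

Where on the path is the saddle point? The transition state comes at 55% of the stretch of the path in which the bonds change. The blind forecast that the transition state would be late does not hold: judged by how far the bond changes have come, the transition state is central.

And how high does it stand? The saddle point carries a barrier of 87.1 kcal/mol in electronic energy above the minimum at the reactant end of the path at B3LYP-D3(BJ)/def2-SVP in the gas phase. Beside it stands a barrier of 92.6 kcal/mol in electronic energy above the minimum at the reactant end of the path at ωB97M-V/def2-TZVP//B3LYP-D3(BJ)/def2-SVP in the gas phase. On the height of the saddle point, the blind forecast of 44.0 kcal/mol for the barrier in electronic energy above the minimum at the reactant end of the path at B3LYP-D3(BJ)/def2-SVP in the gas phase was 43.1 kcal/mol too low.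

Do the bonds change together or one after the other? We take the old carbon-oxygen bond against each of the two new bonds. Along the path C1-O6 changes before C1-C3, and along the path C1-O6 changes before C2-O6. Each bond has its own midpoint on the path, so we write the three on the board. C1-O6 is half changed at 39% of the stretch of the path in which the bonds change; C1-C3 is half changed at 59% of that stretch; C2-O6 is half changed at 62% of that stretch. The blind forecast that C1-O6 would loosen only once the cyclopropene ring had largely taken shape does not hold. Concerning the two new bonds, the blind forecast that C1-C3 would change before C2-O6 along the path does not hold: along the path C1-C3 and C2-O6 change together. As for the form of the path, the forecast that the path would run in two stages does not hold: the path has a single stage.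

Now we look at the same three bonds on the other side of the saddle point. 76% into the stretch of the path in which the bonds change, the electronic energy at B3LYP-D3(BJ)/def2-SVP in the gas phase stands at 76.6 kcal/mol above the minimum at the reactant end of the path; C1-C3 is 1.77 Å long (bond order 0.73), C2-O6 is 1.82 Å long (0.62), C1-O6 is 2.23 Å long (0.12). The point at 76% of that stretch is not the path's end: its energy stands 41.9 kcal/mol above the minimum at the product end of the path. The calculation gives a 34.7 kcal/mol reaction energy in electronic energy between the minima at the two ends of the path at B3LYP-D3(BJ)/def2-SVP in the gas phase.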